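In `COC(=O)[C:9]([C:2](C(=O)N(C)C)=[CH2:3])=[N+:1]=[N-:8]>>COC(=O)[C:9]1=[C:2](C(=O)N(C)C)[CH2:3][N:8]=[N:1]1`, which bonds change, how high is the barrier, and what margin does a further reaction of the class call for?

The bond to be made is C3-N8, between the two ends of a chain of five atoms; C3-C2 and C9-N1 drop to single bonds, and C2-C9 rises to a double bond. The step drawn here, read from left to right, is a 1,5-electrocyclisation of a vinyldiazo compound to a 3H-pyrazole.

The reactant is an open molecule, and its chain reads C3, C2, C9, N1, N8. C3 is a methylene end with two hydrogens, joined to C2 by a double bond. C2 carries the dimethylamide group through that group's carbonyl carbon and is joined to C9 by a single bond. C9 carries the methyl ester group, also through its carbonyl carbon, and it is the carbon of the diazo unit. In that unit N1 is the inner nitrogen and bears the formal positive charge as drawn, and N8 is the outer nitrogen and bears the formal negative charge. N8 has N1 as its one neighbour in the reactant. The atoms of the ester and of the dimethylamide group carry no labels, and none of their bonds is among those that change. The drawing marks no bond as broken outright: the five atoms of the chain stay joined to one another, and C3-N8 closes them up.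

The product is a neutral five-membered ring of C9, C2, C3, N8 and N1. New in it are the C3-N8 bond and the ring double bond between C2 and C9, which bears the ester on C9 and the dimethylamide on C2. C3 is now a ring methylene between C2 and N8, and N1 and N8 stand in the ring joined by a double bond.

Counted from the reactant at its lowest located minimum; in this class one molecule passes through the saddle point; all at B3LYP-D3(BJ)/def2-SVP in the gas phase, the geometries and harmonic frequencies too. Added here is the change in zero-point energy, the energy that a molecule's vibrations keep even at absolute zero. In electronic energy 26.0 kcal/mol, with zero-point energy 24.9 kcal/mol: this reaction's correction comes to -1.1 kcal/mol. 57 reactions counted for the class: a median correction of -1.0 kcal/mol, four in five between -1.2 kcal/mol and -0.8 kcal/mol. What to try on a further reaction of the class: take off 1.0 kcal/mol, allow a margin of 0.2 kcal/mol; at least four cases in five stayed inside that. Here: 25.0 kcal/mol with the median correction, 24.9 kcal/mol by the calculation: 0.1 kcal/mol apart, inside the margin.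

How often such an estimate holds was counted on some computed cases of the class; for further cases it may hold less often.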